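Student: How does `CC[C:1](CC)=[CH:4][CH2:6][N:8]=[N+:5]=[N-:3]>>CC[C:1](CC)([CH:4]=[CH2:6])[N:3]=[N+:5]=[N-:8]` actually run, bond by bond?

Tutor: Begin with the bonds that have to be made and broken: N3-C1 forms and N8-C6 breaks. Let us read both sides of the drawing slowly. On the left stands `CC[C:1](CC)=[CH:4][CH2:6][N:8]=[N+:5]=[N-:3]`. There N8 is bonded to the methylene carbon C6, N5 sits in the middle of the azide chain with a formal positive charge, and N3 is the outer nitrogen with a formal negative charge. C6 is joined to C4, and C4 is joined by a double bond to C1, which carries two ethyl groups. On the right stands `CC[C:1](CC)([CH:4]=[CH2:6])[N:3]=[N+:5]=[N-:8]`. There N3 is bonded to C1, N8 is the outer nitrogen with the formal negative charge, and C1 carries the two ethyl groups, C4 and N3. The same three nitrogens are now attached through the other outer nitrogen, at the other end of the three-carbon unit. In the drawing, C4-C1 drops to a single bond and C6-C4 rises to a double bond. C4 is bonded to both C1 and C6 on both sides.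

The step drawn here, read from left to right, is a [3,3]-sigmatropic shift of an allylic azide (Winstein rearrangement).

The drawing gives us the two ends; for the way between them, we walk the path. Two conventions come along. Energies are given in electronic energy at B3LYP-D3(BJ)/def2-SVP in the gas phase, unless something else is named, and a barrier is counted from the minimum at the reactant end of the path. The bond orders are of Wiberg's kind, in the IAO basis.

Keep your eye on the two bonds from the start of our answer, N3-C1 and N8-C6: 24% into the stretch of the path in which the bonds change, the electronic energy at B3LYP-D3(BJ)/def2-SVP in the gas phase stands at 18.4 kcal/mol above the minimum at the reactant end of the path; N3-C1 is 2.42 Å long (bond order 0.12), N8-C6 is 1.81 Å long (0.65).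

How high is the top of the path? The calculation finds a barrier in electronic energy above the minimum at the reactant end of the path at B3LYP-D3(BJ)/def2-SVP in the gas phase that comes to 23.0 kcal/mol. Beside it stands a barrier in electronic energy above the minimum at the reactant end of the path at ωB97M-V/def2-TZVP//B3LYP-D3(BJ)/def2-SVP in the gas phase that comes to 25.0 kcal/mol.

Where does the transition state lie? The transition state comes at 47% of the stretch of the path in which the bonds change. Its position can also be judged another way: judged by how far the bond changes have come at the transition state, 48% on average (under 40% early, over 60% late), the transition state is central; the per cent of the stretch says where it lies on the way, which is another measure.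

Do N3-C1 and N8-C6 change together, or one after the other? Along the path N3-C1 lags behind N8-C6. N8-C6 is half changed at 37% of the stretch of the path in which the bonds change, and N3-C1 is half changed at 63% of that stretch.

Now look at N3 and C1 again, and at N8 and C6: 98% into the stretch of the path in which the bonds change, the electronic energy at B3LYP-D3(BJ)/def2-SVP in the gas phase stands at 7.6 kcal/mol above the minimum at the reactant end of the path; N3-C1 is 1.57 Å long (bond order 0.82), N8-C6 is 2.73 Å long (0.04). At 98% of that stretch the path is not yet at its end: the energy there lies 7.0 kcal/mol above the minimum at the product end of the path. For the step as a whole, the calculation arrives at a reaction energy of 0.6 kcal/mol in electronic energy between the minima at the two ends of the path at B3LYP-D3(BJ)/def2-SVP in the gas phase.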